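`N#CC[N:2]=[N+:3]=[N-:5].C[C:6]([N+](=O)[O-])=[CH2:1]`

Two bonds have to be made, N2-C6 and N5-C1, and the drawn double bonds N2-N3 and C6-C1 each drop to a single bond in the reaction `N#CC[N:2]=[N+:3]=[N-:5].C[C:6]([N+](=O)[O-])=[CH2:1]>>C[C@@:6]1([N+](=O)[O-])[N:2](CC#N)[N:3]=[N:5][CH2:1]1`. The step drawn here, read from left to right, is a 1,3-dipolar cycloaddition of an azide to an alkene. The azide is `N#CC[N:2]=[N+:3]=[N-:5]`: a chain of three nitrogen atoms, N2, N3 and N5, drawn with double bonds N2-N3 and N3-N5, a formal positive charge on the central atom N3 and a formal negative charge on the end atom N5. N2, the opposite end of the chain, carries a cyanomethyl group, a methylene carbon joined to the cyano group. The alkene is `[CH2:1]=[C:6](C)[N+](=O)[O-]`. Its double bond joins C1, a methylene end with two hydrogens, to C6, which carries a methyl group and a nitro group and has no hydrogen. Each end of the azide chain meets one end of the alkene: N2, the nitrogen with the substituent, binds C6, the carbon with the two substituents, and N5, the unsubstituted end of the chain, binds the methylene carbon C1. The reacting atoms N2, N3, N5, C1 and C6 form a ring of five atoms at the saddle point. The cyanomethyl, methyl and nitro groups stand outside the bond changes as drawn: none of their bonds appears among those that change. The product `C[C@:6]1([N+](=O)[O-])[CH2:1][N:5]=[N:3][N:2]1CC#N` holds a new ring of five atoms, closed by N2-C6 and N5-C1, with N3-N5 as its one double bond and no formal charge on its atoms; N2 bears the cyanomethyl group, and C6, with four single bonds to the methyl group, the nitro group, N2 and C1, is a stereocentre drawn with one configuration. B3LYP-D3(BJ)/def2-SVP for energies, geometries and harmonic frequencies alike, ideal gases at 298.15 K and 1 atm each; in this class two molecules meet at the saddle point, and barriers count from the separated molecules. From electronic to Gibbs free energy a barrier adds three changes: zero-point energy, thermal enthalpy, and entropy times minus the temperature. In electronic energy 10.9 kcal/mol, in free energy 25.1 kcal/mol: this reaction's correction comes to +14.2 kcal/mol. The entropy term alone comes to +13.7 kcal/mol: at the saddle point two molecules move as one unit, and free motion has turned into vibration. 470 reactions of the class are counted: their median correction is +13.9 kcal/mol, and four of five run from +12.9 kcal/mol to +15.1 kcal/mol; here it lies inside that range. What to try on a further reaction of the class: add 13.9 kcal/mol, allow a margin of 1.2 kcal/mol; at least four cases in five stayed inside that. Here: 10.9 kcal/mol plus 13.9 kcal/mol makes 24.8 kcal/mol, against 25.1 kcal/mol computed: 0.3 kcal/mol apart, inside the margin.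

How often such an estimate holds was counted on some computed cases of the class; for further cases it may hold less often.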